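Question: for the reaction `FC(F)(F)[C:4]#[N+:1][S-:7].COC(=O)[C:3]#[C:2]C(F)(F)F>>COC(=O)[c:3]1[c:4](C(F)(F)F)[n:1][s:7][c:2]1C(F)(F)F`, which bonds change, and how high is the barrier?

Answer: C4-C3 and S7-C2 are the two bonds to be made. C4-N1 and C3-C2 are the bonds that give up order: each is drawn triple in the reactants and stands as a ring bond in the product. Nothing has to break outright, so all the reacting atoms stay bonded to the neighbours they started with.

Now the two partners. In the nitrile sulfide, C4 carries a trifluoromethyl group and is triply bonded to N1. N1 bears a formal positive charge and is joined to S7, which bears a formal negative charge. That makes a chain of three atoms with C4 and S7 as its ends. In the alkyne, C3 carries the methyl ester group, C2 carries a trifluoromethyl group, and a triple bond joins the two carbons. These two carbons bridge the ends of the chain: C4 bonds to C3, and S7 bonds to C2. Three atoms from one partner and two from the other thus close a ring of five atoms, which makes this a cycloaddition.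

The product is an isothiazole. Going round its ring, S7 is bonded to N1, N1 to C4, C4 to C3, C3 to C2, and C2 back to S7. The ester group stands on C3, between the two carbons that bear the trifluoromethyl groups. The formal charges on N1 and S7 are gone in the product as drawn, and no atom is lost on the way from the two partners to the ring. The calculation treats all of this as a single step, with one saddle point between the partners and the product.

No structure was relaxed in a solvent: each number there rests on single points at the gas-phase geometries and is set against the gas phase; energies are electronic, at B3LYP-D3(BJ)/def2-SVP, the barrier counted from the complex of the two partners; 0.5 kcal/mol or less counts as about the same.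

The calculation finds a barrier of 7.5 kcal/mol in the gas phase for this step.

In acetonitrile the conductor-like model raises the barrier by 0.1 kcal/mol and SMD raises it by 0.8 kcal/mol: the first counts as about the same as in the gas phase.

In toluene the conductor-like model leaves the barrier unchanged to the tenth of a kcal/mol and SMD raises it by 0.6 kcal/mol: the first counts as about the same as in the gas phase.

The ester group and both trifluoromethyl groups keep all their bonds as drawn.

Acetonitrile and toluene leave the barrier about where the other does, 0.1 kcal/mol apart, both in the conductor-like model.

Charges are IAO charges.

The labelled atoms are C4, N1 and S7 of the nitrile sulfide and C3 and C2 of the alkyne; C4-C3 and S7-C2 form at them, and C4-N1 and C3-C2 go from triple bonds as drawn to ring bonds.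

At the transition state the labelled atoms bear 0.31 e more charge, signs aside, than at the reactant end of the path.

In every 100 steps computed alike whose labelled atoms bear over 0.10 e more charge, signs aside, at the transition state, acetonitrile in the conductor-like model lowers the barrier in 64, raises it in 15 and leaves it about the same in 21: this step belongs to the 21 with about the same barrier; in SMD acetonitrile raises this step's barrier.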